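Let us look at the groups on the reacting atoms in `C=C[C:3](C(=O)OC)=[N+:4]=[N-:7].CO[C:8]#[C:2]C>>C=C[C@@:3]1(C(=O)OC)[N:4]=[N:7][C:8](OC)=[C:2]1C`. The diazo carbon C3 carries the ester group and the vinyl group, and its partner across the ring to be is C2, which carries a methyl group. The terminal nitrogen N7 carries nothing at all. It meets C8, and C8 is where our two reactions part ways: the methoxy group in `C[C:2]#[C:8]OC`, the hydroxymethyl group in `C[C:2]#[C:8]CO`. The diazo partner `C=C[C:3](=[N+:4]=[N-:7])C(=O)OC` is the same in both. Two bonds form in the drawing, C3-C2 and N7-C8, and a ring of five atoms closes. The varied group therefore sits directly on an atom that takes up a new bond.

The forecaster reasoned that the diazo partner would be short of electrons and that the filled orbital of the alkyne should govern the barrier. It reasoned that the oxygen lone pair of the methoxy group would raise that orbital and would push electron density onto C2. The forecaster thought that the hydroxymethyl group would offer no lone pair to the triple bond. The methoxy member should therefore have the lower barrier, and the forecaster guessed a size for the gap.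

The setting, unless another is named: electronic energy, ωB97M-V/def2-TZVP//B3LYP-D3(BJ)/def2-SVP, the gas phase, with a barrier measured from the separated molecules. Turning to the order of the two members, the blind forecast that the methoxy member would have the lower barrier does not hold: the barrier in electronic energy above the separated molecules at ωB97M-V/def2-TZVP//B3LYP-D3(BJ)/def2-SVP in the gas phase for the methoxy member, 22.4 kcal/mol, is higher than that for the hydroxymethyl member, 20.3 kcal/mol. The blind forecast of 3.5 kcal/mol for the gap by which the methoxy member would lie below the other, both barriers taken in electronic energy above the separated molecules at ωB97M-V/def2-TZVP//B3LYP-D3(BJ)/def2-SVP in the gas phase, came out 5.6 kcal/mol too large. Stated from one member to the other, the barrier in electronic energy above the separated molecules at ωB97M-V/def2-TZVP//B3LYP-D3(BJ)/def2-SVP in the gas phase of the methoxy member lies 2.1 kcal/mol above that of the hydroxymethyl member.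

Now we go to the board with the two transition states. The bond that reaches the substituted carbon is the place to start, and then we ask about the other new bond. The bond orders are of Wiberg's kind, in the IAO basis, at B3LYP-D3(BJ)/def2-SVP. The methoxy member shows 2.37 Å for C3-C2 and 2.15 Å for N7-C8 at the transition state of the methoxy member, and the hydroxymethyl member shows 2.32 Å for C3-C2 and 2.13 Å for N7-C8 at the transition state of the hydroxymethyl member. The two members are about the same in the N7-C8 distance, the share of its change in bond order that C3-C2 has made and the share of its change in bond order that N7-C8 has made, all at the transition state. At the remaining new bond, C3-C2 at the transition state of the hydroxymethyl member, 2.32 Å, is shorter than that bond at the transition state of the methoxy member, 2.37 Å. Within the hydroxymethyl structure, at the transition state of the hydroxymethyl member, N7-C8 and C3-C2 are about equally far along. We write the same question beside the other structure, and N7-C8 and C3-C2 are about equally far along at the transition state of the methoxy member. Placed along the path, the transition state is early in both members.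

Where does the step end? It ends at the closed rings `C=C[C@@]1(C(=O)OC)N=NC(OC)=C1C` and `C=C[C@@]1(C(=O)OC)N=NC(CO)=C1C`, and the reaction energy in electronic energy between the separate, relaxed molecules of the two sides at ωB97M-V/def2-TZVP//B3LYP-D3(BJ)/def2-SVP in the gas phase for the methoxy member, -52.8 kcal/mol, is lower than that for the hydroxymethyl member, -44.2 kcal/mol. To close, the barrier in electronic energy above the separated molecules at B3LYP-D3(BJ)/def2-SVP in the gas phase for the hydroxymethyl member, 14.8 kcal/mol, is lower than that for the methoxy member, 17.1 kcal/mol.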